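`CCOC(=O)/[C:7](C)=[S+:8]/[O-:4].CC(=O)[C:5]#[CH:9]`

Two new bonds have to be made, C7-C9 and O4-C5, and the drawing of the step says where: `CCOC(=O)/[C:7](C)=[S+:8]/[O-:4].CC(=O)[C:5]#[CH:9]>>CCOC(=O)[C@@:7]1(C)[S:8][O:4][C:5](C(C)=O)=[CH:9]1`. No bond is broken outright. C7-S8 drops to a single bond, and C5-C9, drawn triple on the left, is drawn double on the right. C7, S8, O4, C5 and C9 end up in one ring of five atoms, with the ester group and a methyl group on C7 and the acetyl group on C5.

The step drawn here, read from left to right, is a 1,3-dipolar cycloaddition of a sulfine (a thiocarbonyl oxide) to an alkyne. This sulfine has two forms, and this step starts from the one with the larger group on carbon across from the oxygen; its barrier and reaction energy count from that form alone.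

What does any barrier for this step rest on? It rests on a set of structures: the saddle point and the minima on both sides were optimised at B3LYP-D3(BJ)/def2-SVP in gas phase, and every other level here is a single point on those geometries. At the saddle point the reacting atoms form a ring of five atoms. Two questions remain open. How high is the barrier at the level that found the geometries? And how far does the number differ at another level, for this same saddle point?

Before any energy can be read, its terms have to be fixed: unless the sentence names something else, read every energy as electronic energy at B3LYP-D3(BJ)/def2-SVP in the gas phase and every barrier as measured from the separated molecules. The climb to the saddle point comes out as a 10.4 kcal/mol barrier in electronic energy above the separated molecules at B3LYP-D3(BJ)/def2-SVP in the gas phase. What lies between the two ends of the step? The calculation gives a -63.1 kcal/mol reaction energy in electronic energy between the separate, relaxed molecules of the two sides at B3LYP-D3(BJ)/def2-SVP in the gas phase.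

Now a second functional with the same basis set: what does PBE0-D3(BJ)/def2-SVP give for this saddle point? The climb here comes out as a 9.8 kcal/mol barrier in electronic energy above the separated molecules at PBE0-D3(BJ)/def2-SVP//B3LYP-D3(BJ)/def2-SVP in the gas phase. For the two ends of the step there is a -70.4 kcal/mol reaction energy in electronic energy between the separate, relaxed molecules of the two sides at PBE0-D3(BJ)/def2-SVP//B3LYP-D3(BJ)/def2-SVP in the gas phase. How large is the shift, stated exactly? From B3LYP-D3(BJ)/def2-SVP to PBE0-D3(BJ)/def2-SVP//B3LYP-D3(BJ)/def2-SVP the barrier, counted from the separated molecules, moves by 0.6 kcal/mol: the two values count as about the same; both barriers are in electronic energy in the gas phase.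

One level remains, with another functional and another basis set. What has to be checked is the same again, beginning with the saddle point, which stands at a 23.5 kcal/mol barrier in electronic energy above the separated molecules at ωB97X-D/def2-TZVP//B3LYP-D3(BJ)/def2-SVP in the gas phase. The two ends of the step are separated by a -49.5 kcal/mol reaction energy in electronic energy between the separate, relaxed molecules of the two sides at ωB97X-D/def2-TZVP//B3LYP-D3(BJ)/def2-SVP in the gas phase. And the shift against the geometry's own level? From B3LYP-D3(BJ)/def2-SVP to ωB97X-D/def2-TZVP//B3LYP-D3(BJ)/def2-SVP the barrier, counted from the separated molecules, rises by 13.1 kcal/mol; both barriers are in electronic energy in the gas phase.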